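In `N[C:1](=[N:5][C:7](=[O:6])[C:4](=O)O)[NH2:9]>>N[C:1]([N:5]=[C:7]=[O:6])([C:4](=O)O)[NH2:9]`, C4-C1 forms. In the same step C4-C7 breaks. By its class are meant the steps of two public data sets, computed anew, that share its pattern of bonds formed, broken and changed in order between the same elements.

What is the reactant? The molecule `N[C:1]([NH2:9])=[N:5][C:7](=[O:6])[C:4](=O)O` is a neutral open chain. Its carbon C1 bears two amino groups, one of them with the nitrogen N9, and a double bond to N5. N5 carries a single bond to C7, the carbonyl carbon that holds O6. C7 is bonded to C4, the carbon of a carboxylic acid group.

Where does the carboxylic acid group stand at each end of the step? It stands on C7 in the reactant and on C1 in the product, with C4 as its point of attachment at both ends. The two oxygens of the group carry no label, and the group is drawn alike on both sides. Every hydrogen stays on the atom that bears it as drawn.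

What happens to the bonds between C1 and C7? C1-N5 drops to a single bond, and C7-N5 rises to a double bond. C7-O6 is drawn double on both sides, and C1-N9 is drawn single on both sides.

What is new in the product? In `N[C:1]([NH2:9])([N:5]=[C:7]=[O:6])[C:4](=O)O`, N5, C7 and O6 make up an isocyanate group, and C7 bears these two atoms and nothing else. C1 now has four single bonds: to the two amino groups, to N5 and to C4.

What shape do the reacting atoms take at the saddle point? There, four of the six labelled atoms form a ring, and a bond that changes only in its computed order lies outside it.

The geometries come from B3LYP-D3(BJ)/def2-SVP; the barriers, electronic energies in the gas phase, count from the minimum at the reactant end of the path.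

Between M06-2X/def2-TZVP and ωB97M-V/def2-TZVP this step's barrier moves by -0.6 kcal/mol: from 61.5 kcal/mol to 60.9 kcal/mol. Over 135 steps of the class, computed alike, that change has a median of +0.7 kcal/mol; its middle eight tenths run from -1.7 kcal/mol to +2.5 kcal/mol: this step lies inside that span. The barrier at M06-2X/def2-TZVP with the class's median added came within 2.4 kcal/mol of the barrier at ωB97M-V/def2-TZVP in eight of ten or more of these steps: allow for as much on a next step of the class. On this step itself 61.5 kcal/mol with the median added gives 62.2 kcal/mol, 1.3 kcal/mol from the 60.9 kcal/mol at ωB97M-V/def2-TZVP: within that allowance; without the median added the miss is 0.6 kcal/mol; this step is one of the 135 steps counted.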